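What the forecaster had to go on were the drawn structures, the list of bonds that change, the level of theory and the medium; no length, no energy and no bond order from the calculation was available to it. The reaction is `COC(=O)[C:5](C#N)=[N+:8]=[N-:7].CC(=O)O[CH:6]=[CH2:9]>>COC(=O)[C@:5]1(C#N)[N:8]=[N:7][CH2:9][C@@H:6]1OC(C)=O`. As to the naming used below, partner A is `COC(=O)[C:5](C#N)=[N+:8]=[N-:7]`, which bears C5, N7 and N8, and partner B is `[CH2:9]=[CH:6]OC(C)=O`, which bears C6 and C9. In partner A, C5 carries a cyano group and a methyl ester group and is joined to N8, which in turn is joined to the terminal N7. In partner B, C6 carries the acetoxy group and C9 is the unsubstituted methylene end. C5-C6 forms and N7-C9 forms, so the product holds a ring of five atoms made of C5, N8, N7, C9 and C6.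

The forecaster reasoned that the cyano and ester groups on C5 would pull down the accepting orbital of partner A and leave N7 as its electrophilic end. It reasoned that the acetoxy group on C6 would push electron density toward C9. The two molecules were thought to be electronically complementary, and the barrier was therefore expected to be moderate. The forecaster assumed that the loss of entropy would already be paid for the greater part in the complex from which the barrier is counted. On geometry, the forecaster argued that N7-C9 should be the shorter of the two forming contacts at the saddle point, since it would join the two most polarized ends. C5-C6 was expected to remain the longer contact, since it would join a carbon about to become quaternary to the substituted carbon of the alkene. The forecaster concluded that a transition state with one contact still long and a strongly exergonic ring closure ahead of it should lie early, close to the complex.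

The geometry comes before the energies. At the optimised saddle point the reacting atoms form a ring of five atoms, with the carbonyl group of the methyl ester s-cis to the C5-N8 bond, and the ring shows a C5-C6 distance of 2.30 Å at the transition state. On this distance, the forecast of 2.45 Å for C5-C6 was 0.15 Å too long, which counts as a hit. The second contact appears with an N7-C9 distance of 2.01 Å. The forecast of 2.15 Å for N7-C9 was 0.14 Å too long, which counts as a hit. For reference, the closed ring has a C5-C6 distance of 1.56 Å at the product end of the path and an N7-C9 distance of 1.48 Å.

How far the bonding has come is a separate question from the distances, and it needs a definition: by bond order is meant the Wiberg bond order in the IAO basis, by charge the IAO charge, at B3LYP-D3(BJ)/def2-SVP. In these terms, C5-C6 stands at 34% of its change in bond order at the transition state, and N7-C9 stands at 47% of its change in bond order. The calculation adds that on average the two forming bonds stand at 40% of their change in bond order, along with a synchronicity of 0.84 at the transition state. Concerning the place of the saddle point between the two minima, the blind forecast that the transition state would be early does not hold: the transition state is central.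

The energies rest on one convention: the level is ωB97M-V/def2-TZVP//B3LYP-D3(BJ)/def2-SVP in the gas phase and the energies are given in free energy (low modes after Grimme, 1 atm), unless something else is named; a barrier is counted from the complex of the two partners. A decomposition of the electronic barrier is available, in which the 30.6 kcal/mol of electronic energy to distort partner A, the 10.2 kcal/mol of electronic energy to distort partner B and the electronic interaction energy of -26.8 kcal/mol between them add up to the barrier of 14.0 kcal/mol in electronic energy above the separated molecules at B3LYP-D3(BJ)/def2-SVP in the gas phase. The ring closure itself comes with a reaction energy of -14.5 kcal/mol in free energy (low modes after Grimme, 1 atm) between the minima at the two ends of the path at ωB97M-V/def2-TZVP//B3LYP-D3(BJ)/def2-SVP in the gas phase. What remains is the height of the saddle point, for which the computation yields a barrier in free energy (low modes after Grimme, 1 atm) above the complex of the two partners at ωB97M-V/def2-TZVP//B3LYP-D3(BJ)/def2-SVP in the gas phase that comes to 30.8 kcal/mol. Against that value, the blind forecast of 20.0 kcal/mol for the barrier in free energy (low modes after Grimme, 1 atm) above the complex of the two partners at ωB97M-V/def2-TZVP//B3LYP-D3(BJ)/def2-SVP in the gas phase was 10.8 kcal/mol too low.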